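`COC(=O)O[C:6]1=[C:4](OC)[C@@H:8]2CC[C@H:2]1[C:3]2=[O:1]>>COC(=O)O[C:6]1=[CH:2]CC[CH:8]=[C:4]1OC.[C-:3]#[O+:1]`

`CC[C:6]1=[C:4](OC)[C@H:8]2CC[C@@H:2]1[C:3]2=[O:1]>>CC[C:6]1=[CH:2]CC[CH:8]=[C:4]1OC.[C-:3]#[O+:1]`

Read from left to right, both reactions drawn here are of one class: each is a cheletropic loss of carbon monoxide from a cyclic ketone to a diene.

The methoxycarbonyloxy member and the ethyl member share one bridged skeleton and make the same bond changes in it. Each reactant is a bicyclic ketone: a six-membered carbon ring with two methylene groups and a one-carbon carbonyl bridge across it. C3 is the carbonyl carbon, O1 is its oxygen, and C3 is bonded to the two bridgehead carbons, C2 and C8. The ring also holds a carbon-carbon double bond between C4 and C6, and C4 carries a methoxy group in both members.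

In the reaction C8-C3 and C2-C3 break, and no two atoms that were apart become bonded. C8-C4 rises to a double bond, C6-C2 rises to a double bond, and C4-C6 drops to a single bond. C3-O1, a double bond in the ketone, is drawn as a triple bond in the departing carbon monoxide.

The one group that is changed sits on C6. The methoxycarbonyloxy member has a methoxycarbonyloxy group there, attached through oxygen, and the ethyl member has an ethyl group, attached through carbon. C6 is itself a reacting atom: C4-C6 and C6-C2 both change as drawn, and C6 stands next to C2, the bridgehead that parts from C3. The products are carbon monoxide and a cyclohexadiene that keeps the methoxy group on C4 and the changed group on C6.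

The level and the medium stay the same throughout: B3LYP-D3(BJ)/def2-SVP, in the gas phase; each structure is optimised at B3LYP-D3(BJ)/def2-SVP, and the harmonic frequencies are computed on it at the same level; a gap is called only where it is larger than 1.0 kcal/mol; either member's barrier starts from the reactant at its lowest located minimum; a zero-point-corrected energy holds the electronic energy and the zero-point energy of the harmonic vibrations.

The methoxycarbonyloxy member comes to a barrier of 36.8 kcal/mol in electronic energy, the ethyl member to one of 33.4 kcal/mol: the ethyl member has the lower barrier, by 3.4 kcal/mol.

The barriers in the zero-point-corrected energy are 34.1 kcal/mol for the methoxycarbonyloxy member and 31.1 kcal/mol for the ethyl member, a gap of 3.0 kcal/mol with the ethyl member as the lower.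

The change from electronic energy to the zero-point-corrected energy moves the methoxycarbonyloxy member's barrier by -2.7 kcal/mol and the ethyl member's by -2.3 kcal/mol: the gap (the ethyl member's barrier less the methoxycarbonyloxy member's) goes from -3.4 kcal/mol to -3.0 kcal/mol and so moves by 0.4 kcal/mol.

Over 320 counted pairs, made of 264 reactions of this class, 2.6 kcal/mol is the median size of a barrier's move and 0.1 kcal/mol that of a gap's; eight of ten gaps move by 0.2 kcal/mol or less; of the 131 pairs whose gap is called in electronic energy, the order in the zero-point-corrected energy is the same in 125, the reverse in none and too close to call in 6; the class's count takes in this pair too.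

Where a further pair of the class comes in, the gap in the zero-point-corrected energy is usually found within 0.2 kcal/mol of the gap in electronic energy; the barriers themselves move at least twice as far: 2.6 kcal/mol in the median against 0.1 kcal/mol; the 0.2 kcal/mol comes from the spread of the gaps' moves and says nothing of the error of the harmonic treatment.

The gap of this pair moves by 0.4 kcal/mol, which lies beyond the 0.2 kcal/mol that covers eight cases of ten; the order of the two holds, with the ethyl member the lower in electronic energy as in the zero-point-corrected energy.

How often such an estimate holds was counted on some computed cases of the class; for further cases it may hold less often.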